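Begin at the reactant end of the path, where every bond is still as drawn on the left of `C/[CH:5]=[CH:4]/[CH2:6][SiH2:9]c1ccccc1Cl>>C[C@H:5]([CH:4]=[CH2:6])[SiH2:9]c1ccccc1Cl`. On that left side Si9 is bonded to C6, a methylene carbon. C6 is bonded to C4, and C4 carries the double bond to C5, which bears a methyl group. Si9 also holds two hydrogens and a phenyl ring with a chlorine on the ring carbon next to the one bonded to silicon. On the right side Si9 is bonded to C5, the double bond joins C4 and C6, and C6 is a methylene end. C5 on the right is a stereocentre, bearing hydrogen, the methyl group, Si9 and C4. The ring, its chlorine and the two hydrogens on Si9 are drawn alike on both sides.

As drawn, from left to right, this step is a 1,3-silyl shift of an allylsilane.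

Now the bookkeeping, read off the drawing. Si9-C5 forms and Si9-C6 breaks. C4-C5 drops to a single bond, and C6-C4 rises to a double bond. That list compares two drawings, and a sceptic takes no arrow as evidence for the path between them. Lengths and energies have to come from the calculation. Throughout, the level is B3LYP-D3(BJ)/def2-SVP in the gas phase and the energies are given in electronic energy, unless something else is named; a barrier is counted from the minimum at the reactant end of the path. As for the bonds, by bond order is meant the Wiberg bond order in the IAO basis, by charge the IAO charge.

Take Si9 and its two carbons, C5 and C6: where do they stand on the climb, and at what energy? At 24% of the stretch of the path in which the bonds change the electronic energy at B3LYP-D3(BJ)/def2-SVP in the gas phase is 38.5 kcal/mol above the minimum at the reactant end of the path, with Si9-C5 at 2.59 Å (bond order 0.07), Si9-C6 at 2.00 Å (0.67). The path runs in one stage.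

Where does the transition state lie? The transition state comes at 52% of the stretch of the path in which the bonds change. How far have Si9-C5 and Si9-C6 moved in bond order at that saddle point? The two forming and breaking bonds have made 51% of their change in bond order at the transition state, on average: by that measure (under 40% early, over 60% late) it is central; where it lies on the way, in per cent of the stretch, is another measure. And how high is it? The climb to it comes out as a barrier of 50.3 kcal/mol in electronic energy above the minimum at the reactant end of the path at B3LYP-D3(BJ)/def2-SVP in the gas phase. Beside that figure stands a barrier of 48.0 kcal/mol in electronic energy above the minimum at the reactant end of the path at ωB97M-V/def2-TZVP//B3LYP-D3(BJ)/def2-SVP in the gas phase.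

Beyond the saddle point, what has become of Si9-C5 and Si9-C6? At 74% of the stretch of the path in which the bonds change the electronic energy at B3LYP-D3(BJ)/def2-SVP in the gas phase is 41.7 kcal/mol above the minimum at the reactant end of the path, with Si9-C5 at 2.07 Å (bond order 0.60), Si9-C6 at 2.58 Å (0.09). At 74% of that stretch the path is not yet at its end: the energy there lies 37.2 kcal/mol above the minimum at the product end of the path. The path closes with a reaction energy of 4.5 kcal/mol in electronic energy between the minima at the two ends of the path at B3LYP-D3(BJ)/def2-SVP in the gas phase.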